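You asked me: how high is the barrier of this step, when one saddle point can be quoted as so many different numbers?

Let us begin with the drawing, `N#Cc1cccc([N:4]=[N+:8]=[N-:6])c1.C[C:1]([N+](=O)[O-])=[CH2:2]>>C[C@:1]1([N+](=O)[O-])[N:4](c2cccc(C#N)c2)[N:8]=[N:6][CH2:2]1`. In `N#Cc1cccc([N:4]=[N+:8]=[N-:6])c1`, N4 bears the aryl ring with its cyano group, N8 sits in the middle of the azide chain and N6 is its bare end. In `[CH2:2]=[C:1](C)[N+](=O)[O-]`, C1 bears a methyl group and a nitro group, while C2 is a plain methylene end. Bonds N4-C1 and N6-C2 form, so a ring of five atoms closes, and C1-C2 drops to a single bond. N4-N8 also drops to a single bond. The product is `C[C@@:1]1([N+](=O)[O-])[CH2:2][N:6]=[N:8][N:4]1c1cccc(C#N)c1`, with C1 now a ring carbon that carries the methyl and nitro groups.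

As drawn, from left to right, this step is a 1,3-dipolar cycloaddition of an azide to an alkene.

From the structures one would expect the nitro group to leave C2 as the electron-poor site, ready to pair with the nucleophilic end; the forecaster mistook N6 for that end, which in an azide is the substituted nitrogen, N4. The forecaster reasoned that this polarised alkene should make the climb easier. It thought the methyl and nitro groups on C1 would push the barrier up somewhat. The forecaster expected the swap of two pi bonds for two sigma bonds to release energy, and it thought the new quaternary centre at C1 would temper that release.

Now for the calculation. For what follows, energies are given in electronic energy at ωB97M-V/def2-TZVP//B3LYP-D3(BJ)/def2-SVP in the gas phase, unless something else is named, and a barrier is counted from the separated molecules. For this step the calculation gives a 17.9 kcal/mol barrier in electronic energy above the separated molecules at ωB97M-V/def2-TZVP//B3LYP-D3(BJ)/def2-SVP in the gas phase. On the height of the climb, the blind forecast of 14.0 kcal/mol for the barrier in electronic energy above the separated molecules at ωB97M-V/def2-TZVP//B3LYP-D3(BJ)/def2-SVP in the gas phase came out 3.9 kcal/mol too low. Over the whole step, the computed change is a -29.6 kcal/mol reaction energy in electronic energy between the separate, relaxed molecules of the two sides at ωB97M-V/def2-TZVP//B3LYP-D3(BJ)/def2-SVP in the gas phase. The blind forecast of -26.0 kcal/mol for the reaction energy in electronic energy between the separate, relaxed molecules of the two sides at ωB97M-V/def2-TZVP//B3LYP-D3(BJ)/def2-SVP in the gas phase came out 3.6 kcal/mol too high.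

Now keep that saddle point and change the kind of energy. Zero-point energy is the first term to enter, and it gives an 18.9 kcal/mol barrier in electronic energy with zero-point energy above the separated molecules at ωB97M-V/def2-TZVP//B3LYP-D3(BJ)/def2-SVP in the gas phase. The enthalpy of activation is the difference in enthalpy between the saddle point and the starting molecules, which is electronic energy with the zero-point and thermal terms included. The same saddle point then stands at an 18.4 kcal/mol barrier in enthalpy above the separated molecules at ωB97M-V/def2-TZVP//B3LYP-D3(BJ)/def2-SVP in the gas phase. Going from electronic energy to enthalpy at B3LYP-D3(BJ)/def2-SVP in the gas phase moves the barrier, counted from the separated molecules, by 0.5 kcal/mol, which counts as about the same.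

Free energy comes next, and the harmonic treatment gives a 32.2 kcal/mol barrier in free energy (harmonic, 1 atm) above the separated molecules at ωB97M-V/def2-TZVP//B3LYP-D3(BJ)/def2-SVP in the gas phase. Moving to the other treatment of the low modes gives a 32.9 kcal/mol barrier in free energy (low modes after Grimme, 1 atm) above the separated molecules at ωB97M-V/def2-TZVP//B3LYP-D3(BJ)/def2-SVP in the gas phase. Keeping the harmonic modes and changing the standard state gives a 30.3 kcal/mol barrier in free energy (harmonic, 1 M) above the separated molecules at ωB97M-V/def2-TZVP//B3LYP-D3(BJ)/def2-SVP in the gas phase. With both changes in place, the figure is a 31.0 kcal/mol barrier in free energy (low modes after Grimme, 1 M) above the separated molecules at ωB97M-V/def2-TZVP//B3LYP-D3(BJ)/def2-SVP in the gas phase. Written as a shift, going from electronic energy to free energy (low modes after Grimme, 1 M) at B3LYP-D3(BJ)/def2-SVP in the gas phase raises the barrier, counted from the separated molecules, by 13.2 kcal/mol.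

Last, hold the geometries fixed and change the method. With the saddle point and the minima on both sides kept as optimised at B3LYP-D3(BJ)/def2-SVP, the barrier in electronic energy above the separated molecules in the gas phase comes to 11.0 kcal/mol at B3LYP-D3(BJ)/def2-SVP, 18.4 kcal/mol at B3LYP/6-31G(d), 10.6 kcal/mol at PBE0-D3(BJ)/def2-SVP, 20.0 kcal/mol at ωB97X-D/def2-TZVP and 17.9 kcal/mol at ωB97M-V/def2-TZVP. Taken one at a time, in electronic energy in the gas phase, the change from B3LYP-D3(BJ)/def2-SVP to B3LYP/6-31G(d)//B3LYP-D3(BJ)/def2-SVP raises the barrier, counted from the separated molecules, by 7.3 kcal/mol. Next, in electronic energy in the gas phase, the change from B3LYP-D3(BJ)/def2-SVP to PBE0-D3(BJ)/def2-SVP//B3LYP-D3(BJ)/def2-SVP moves the barrier, counted from the separated molecules, by 0.4 kcal/mol, which counts as about the same. Finally, in electronic energy in the gas phase, the change from B3LYP-D3(BJ)/def2-SVP to ωB97X-D/def2-TZVP//B3LYP-D3(BJ)/def2-SVP raises the barrier, counted from the separated molecules, by 9.0 kcal/mol.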